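You asked what the metal does in this step, and the answer begins with the groups around it. `[Rh+2:3]<-1<-2<-3<-4(<-[c]5([c]1(C)[c-]4([c]3(C)[c]25C)C)C)([O:6]C(=[O:4])C(C)(C)C)<-[n:2]1c(-c2scc[cH:1]2)cc2c(ccc(c2)C)c1[NH:7]Cc1ccccc1>>[Rh+2:3]<-1<-2<-3<-45(<-[O:6]=C([OH:4])C(C)(C)C)(<-[c]6([c]4(C)[c-]3([c]2([c]16C)C)C)C)<-[n:2]1c(cc2cc(C)ccc2c1[NH:7]Cc1ccccc1)-c1[c:1]5ccs1` The ligands on Rh3 at the start include pentamethylcyclopentadienyl and pivalate. The third neighbour is N2, the ring nitrogen of an isoquinoline, a six-membered ring of carbons and N2 fused to a benzene ring that carries a methyl group. One carbon beside N2 holds a thiophene, and the other carbon beside N2 holds a benzylamino group, with H7 on its nitrogen. A neural network potential named OrbMol v2 supplied the geometries and energies. Now find the moving atoms. C1 belongs to the thiophene and sits next to the carbon joined to the isoquinoline, pointing toward the metal and carrying H1. O6 is the carboxylate oxygen on rhodium, and O4 is its partner on the same carbon, free at the start. In the drawing Rh3-C1 and H1-O4 form while C1-H1 breaks. In kind, the step is a metalation of an aromatic carbon by rhodium, with the proton passed to a bound carboxylate. The new link completes a five-membered ring of rhodium, N2, two carbons and C1.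

The drawing leaves several questions open. How far does C1 stand from the metal before the step begins? At the start C1 touches Rh3, although the drawing gives no bond. Rh3-C1 is 2.55 Å in the first minimum, 2.20 Å at the saddle point and 2.03 Å in the second minimum. How does the proton travel between its two partners? C1-H1 moves from 1.08 Å in the first minimum to 1.34 Å at the saddle point. H1-O4 is 1.30 Å at the saddle point and 0.99 Å in the second minimum. The angle C1-H1-O4 is 169° at the saddle. Does O6 keep its hold on rhodium while its partner takes the proton? In the first minimum Rh3-O6 is 2.07 Å, at the transition state 2.11 Å, in the second minimum 2.16 Å. What angles does the metal hold around C1? The angle N2-Rh3-C1 passes from 78° in the transition structure to 79° in the second minimum, and the angle O6-Rh3-C1 measures 100° at the saddle point. What becomes of H7, the amine hydrogen near O6? H7···O6 runs from 2.0 Å in the first minimum to 2.1 Å in the transition structure and to 2.5 Å in the second minimum.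

Now for the energies, and first for what stands behind them. OrbMol v2 imitates ωB97M-V/def2-TZVPD, and a small network taught at that level on similar steps corrected the electronic energies. The system is a singly charged cation, treated without a counterion. Gas-phase electronic energy is meant, counted from the first minimum. Going forward, this step has a barrier that comes to 11.9 kcal/mol. One starting conformer stands behind the barrier. The second minimum sits 1.3 kcal/mol below the first, and from there the system faces a barrier of 13.2 kcal/mol for the way back. Keep two cautions in mind when you read these figures. The electronic energies hold no zero-point energy, while a hydrogen moves in this step. Opening the carboxylate chelate comes before this step and is not in the barrier.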